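Two bonds have to be made in `Cl[C:5]#[N+:1][N-:8]c1ccccc1.C[CH:7]=[CH2:4]>>C[C@H:7]1[N:8](c2ccccc2)[N:1]=[C:5](Cl)[CH2:4]1`: C5-C4 and N8-C7. As drawn, from left to right, this step is a 1,3-dipolar cycloaddition of a nitrile imine to an alkene.

Take the partners one at a time. On the left stands `Cl[C:5]#[N+:1][N-:8]c1ccccc1`. Read it along its chain: a chlorine atom on C5, C5 joined to N1 by a triple bond, N1 joined to N8 by a single bond, and a phenyl group on N8. What about the charges? As drawn, N1 carries a formal plus charge and N8 a formal minus charge, and the molecule as a whole is neutral. Beside it stands propene, `[CH2:4]=[CH:7]C`. Its double bond joins C7 to C4. C7 carries a methyl group and one hydrogen; C4 is the methylene end, with two hydrogens.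

Which atom goes to which? You can read that off the labels. C5, the carbon with the chlorine, takes C4, the methylene end. N8, the nitrogen with the phenyl group, takes C7, the carbon with the methyl group. Those are the two new bonds, and they join the two ends of the one chain to the two ends of the other partner's double bond. What has to happen to the bonds already there? C5-N1 drops to a double bond, and C4-C7 drops to a single bond. Does anything break? Compare the two sides and you find no bond that is lost: every pair of atoms joined on the left is still joined on the right.

Now look at the product, `C[C@@H:7]1[CH2:4][C:5](Cl)=[N:1][N:8]1c1ccccc1`. Walk round its ring: C7, N8, N1, C5, C4 and back to C7, which makes five atoms, with a double bond between N1 and C5. The chlorine stays on C5, the phenyl group on N8 and the methyl group on C7. C4 is now a ring methylene between C5 and C7. C7 carries four different groups, namely hydrogen, methyl, N8 and C4, and it is drawn with one configuration. The formal charges on N1 and N8 are gone.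

And the saddle point? There the reacting atoms, C5, C4, C7, N8 and N1, form a ring of five atoms.

At B3LYP-D3(BJ)/def2-SVP in the gas phase: electronic energies, counted from the complex of the two partners; a bond's progress is the share made of its change in Wiberg bond order between the path's two ends. 4.3 kcal/mol up to the saddle point, -66.5 kcal/mol from end to end of the path. At the saddle point C5-C4 measures 2.38 Å (bond order 0.21) and N8-C7 measures 2.59 Å (bond order 0.14). At the saddle point the two forming bonds have come 17% of their way on the mean; its class, 273 steps computed alike, has a median of 23%, with eight of ten from 19% to 26%: this step lies under the lower end of that span. These steps split at their median reaction energy, -56.0 kcal/mol: the more downhill half has its saddle points at a median of 22%, the other half at 25%: in this class the bonds have come less far at the saddle points of the more downhill steps; this step is of the more downhill half. Beside two other classes computed alike, from the most downhill on, each with its median reaction energy and the median of how far the bonds have come at its saddle points: this step's class, 273 steps: -56.0 kcal/mol, 23%; a 6 pi electrocyclic ring closure, 174 steps: -22.7 kcal/mol, 40%; a cheletropic loss of sulfur dioxide from a 3-sulfolene to a diene, 408 steps: +1.1 kcal/mol, 54%. At the more reliable ωB97M-V/def2-TZVP the median reaction energy for the cheletropic loss of sulfur dioxide from a 3-sulfolene to a diene would be about +14 kcal/mol in place of +1.1 kcal/mol.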